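`[CH:6]#[CH:8].c1cncc([S:9][OH:1])c1>>c1cncc([S@:9]([CH:8]=[CH2:6])=[O:1])c1`

`[CH:6]#[CH:8].N#CC[S:9][OH:1]>>N#CC[S@@:9]([CH:8]=[CH2:6])=[O:1]`

The two reactions drawn here belong to one class: read from left to right, each is a syn addition of a sulfenic acid to an alkyne over five centres, giving the vinyl sulfoxide.

In both reactions the alkyne is ethyne, in which carbons C6 and C8 are joined by a triple bond and each carries one hydrogen. The other molecule in both holds the same reacting unit: sulfur S9 is singly bonded to oxygen O1, and O1 bears hydrogen H1. Two bonds form and one breaks in the same step: C6-H1 forms, C8-S9 forms and O1-H1 breaks. C6-C8 drops to a double bond, and S9 stays joined to oxygen by a bond drawn double in the product. The one group that is changed stands on S9, an atom that gains a bond. In the 3-pyridyl member it is a pyridine ring of six atoms, attached to S9 through a ring carbon that lies two bonds from the ring nitrogen. In the cyanomethyl member it is a methylene carbon attached to S9 and carrying a cyano group. Each product is a vinyl sulfoxide: S9 carries oxygen, the group of its member and a vinyl group bound through C8, and C6 is the methylene end of that vinyl group, holding the former H1.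

Both members' barriers are counted from the separated molecules; two barriers that lie 1.0 kcal/mol or less apart count as too close to call; the level and the medium stay the same throughout: B3LYP-D3(BJ)/def2-SVP, in the gas phase; each structure is optimised at B3LYP-D3(BJ)/def2-SVP, and the harmonic frequencies are computed on it at the same level; for the free energies every molecule counts as an ideal gas at 1 atm and 298.15 K; from two separated molecules a barrier in free energy also counts the free motion that is lost when the two move as one at the saddle point, which the electronic energy leaves out. In electronic energy one finds a barrier of 8.1 kcal/mol for the 3-pyridyl member and of 10.4 kcal/mol for the cyanomethyl member: the two lie 2.3 kcal/mol apart, and the 3-pyridyl member has the lower barrier. The 3-pyridyl member comes to a barrier of 16.8 kcal/mol in free energy, the cyanomethyl member to one of 18.9 kcal/mol: the two lie 2.1 kcal/mol apart, and the 3-pyridyl member has the lower barrier. Between electronic energy and free energy the two barriers move by +8.7 kcal/mol (the 3-pyridyl member) and +8.5 kcal/mol (the cyanomethyl member); the gap, the cyanomethyl member's barrier less the 3-pyridyl member's, goes from +2.3 kcal/mol to +2.1 kcal/mol: a move of 0.2 kcal/mol. Among 274 counted pairs that 197 reactions of the class form, the median size of a barrier's move is 10.3 kcal/mol, that of a gap's move 0.3 kcal/mol; 0.7 kcal/mol or less is the move of eight gaps in ten; of the 119 pairs whose gap is called in electronic energy, the order in free energy is the same in 101, the reverse in none and too close to call in 18; this pair is among those counted. For a further pair of this class, the gap in electronic energy stands for the gap in free energy, give or take 0.7 kcal/mol in eight cases of ten; a single barrier is another matter: its median move, 10.3 kcal/mol, is at least twice the gap's, 0.3 kcal/mol; how true the harmonic treatment is lies outside these numbers. Here the gap moves by 0.2 kcal/mol, which is within the allowance of 0.7 kcal/mol; the 3-pyridyl member has the lower barrier in electronic energy and in free energy alike: the order holds.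

How often such an estimate holds was counted on some computed cases of the class; for further cases it may hold less often.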